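`COc1cc[n:6]cc1.C1CC1[C:3](=[O:8])[O:1][OH:4]`

Which bonds have to be made and broken? Find them by their labels, N6-O4, H4-O8, O4-H4 and O4-O1, in this reaction: `COc1cc[n:6]cc1.C1CC1[C:3](=[O:8])[O:1][OH:4]>>COc1cc[n+:6]([O-:4])cc1.C1CC1[C:3]([OH:8])=[O:1]`. The step drawn here, read from left to right, is an oxidation of a pyridine at nitrogen to its N-oxide by a peracid. What do you have on the left? One molecule is a pyridine, a six-membered ring with one nitrogen, and it carries a methoxy group on the carbon opposite that nitrogen. That nitrogen is N6: it has no substituent, and no atom on the left bears a formal charge. The other molecule is the peracid, with a cyclopropyl group on its carbonyl carbon C3. Its peroxy chain runs C3, O1, O4, H4, and O8 is the carbonyl oxygen. And on the right? You find the N-oxide of that pyridine beside cyclopropanecarboxylic acid. Which bonds are new on the product side? N6-O4 forms, joining the ring nitrogen to the outer peroxy oxygen, and H4-O8 forms, placing the hydrogen on the oxygen that was the carbonyl oxygen. Which bonds are gone? O4-O1 breaks, and that is the peroxy link, and O4-H4 breaks as well. O4 belongs to the peracid on the left and to the N-oxide on the right. What do you see at the new N-oxide group? N6 bears a formal plus charge and O4 a formal minus charge. And at C3? C3-O8 drops to a single bond and O1-C3 rises to a double bond, which makes O1 the carbonyl oxygen of the acid and O8 its hydroxyl oxygen. A single level serves throughout, B3LYP-D3(BJ)/def2-SVP in the gas phase, for geometries and harmonic frequencies too; for both reaction energies the reactant side's energy is taken off the product side's: a difference between the separate, relaxed molecules of the two sides; throughout this class two molecules become two others; 298.15 K, every species an ideal gas at 1 atm; the entropy term means minus the temperature times the entropy of the product side less that of the reactant side, so lost entropy shows as a plus. A correction of +0.8 kcal/mol leads from this step's reaction energy of -22.9 kcal/mol in electronic energy to -22.1 kcal/mol in free energy. By itself the entropy term is +0.4 kcal/mol: no molecule is gained or lost, so almost none of the free motion becomes vibration, or vibration free motion; the remaining +0.4 kcal/mol of the correction comes from zero-point energy and thermal enthalpy. Taking every class together, over 2,488 computed steps in which two molecules become two others, none larger than 24 non-hydrogen atoms, the median correction is +1.9 kcal/mol, four in five from -0.1 kcal/mol to +3.9 kcal/mol; where no class is known, the rule by the count of molecules adds nothing to the electronic reaction energy; keep a margin of 3.9 kcal/mol. A step run backwards has the opposite correction, though, so that estimate holds only for steps like those counted. For the 58 steps counted in this class alone the correction has a median of +1.0 kcal/mol and spans +0.8 kcal/mol to +1.7 kcal/mol in four cases of five; this step lies at the lower end of that range. To estimate the reaction energy in free energy of a further step of this class, add 1.0 kcal/mol to its electronic reaction energy and allow a margin of 0.7 kcal/mol (how far that range reaches from its median: at least four in five of the counted steps stay within that margin); neither margin says how accurate a reaction energy is at this level: each measures the spread of the correction; a class whose margin is over half of its median (0.7 kcal/mol on 1.0 kcal/mol) settles the correction's sign in four cases of five and leaves its size between +0.8 kcal/mol and +1.7 kcal/mol: the sign carries over, the amount does not. On this step the rule by the count of molecules adds nothing: -22.9 kcal/mol against -22.1 kcal/mol computed, 0.8 kcal/mol apart, inside the count's margin of 3.9 kcal/mol. The class's rule, worked likewise: -22.9 kcal/mol plus 1.0 kcal/mol gives -21.9 kcal/mol, and that lies 0.2 kcal/mol from the computed -22.1 kcal/mol, inside the class's margin of 0.7 kcal/mol; of the two the class's rule lands nearer.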